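`O=C1CC[N+:2](=[CH2:3])[N-:1]1.COC(=O)C[C:7]#[CH:9]>>COC(=O)C[C:7]1=[CH:9][CH2:3][N:2]2CCC(=O)[N:1]21`

`O=C1CC[N+:2](=[CH2:3])[N-:1]1.Fc1c(F)c(F)c([C:7]#[CH:9])c(F)c1F>>O=C1CC[N:2]2[CH2:3][CH:9]=[C:7](c3c(F)c(F)c(F)c(F)c3F)[N:1]12`

Each of the two reactions drawn here, read from left to right, is a 1,3-dipolar cycloaddition of an azomethine imine to an alkyne.

Common to the (methoxycarbonyl)methyl member and the pentafluorophenyl member is the azomethine imine, a five-membered ring of two adjacent nitrogen atoms, two methylene carbons and one carbonyl carbon. In this molecule N2 carries a formal positive charge and a double bond to the exocyclic methylene carbon C3, while N1 carries a formal negative charge and is bonded to the carbonyl carbon. The partner in each reaction is a terminal alkyne, in which C9 bears a hydrogen and C7 bears the varied group. In both reactions two bonds form, C3-C9 and N1-C7, and no bond breaks as drawn. C3-N2 drops to a single bond, and C9-C7, a triple bond in the alkyne, is a double bond in the product. The one group that is changed stands on C7, an atom that gains a bond. In the (methoxycarbonyl)methyl member, C7 is bonded to a methylene carbon that carries the methyl ester group; in the pentafluorophenyl member, C7 is bonded directly to a ring carbon of the fluorinated aryl group. Each product is a neutral bicycle of two five-membered rings that share the bond between the two nitrogen atoms. The new ring runs through N1, N2, C3, C9 and C7.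

Gaps of 1.0 kcal/mol or less are left uncalled; every barrier below is an electronic energy in the gas phase; one set of geometries, from B3LYP-D3(BJ)/def2-SVP, serves both levels; either member's barrier starts from the separated molecules.

For the (methoxycarbonyl)methyl member the barrier at M06-2X/def2-TZVP is 3.9 kcal/mol, for the pentafluorophenyl member it is 5.9 kcal/mol, a gap of 2.0 kcal/mol with the (methoxycarbonyl)methyl member as the lower.

At ωB97M-V/def2-TZVP the calculation gives 3.1 kcal/mol for the (methoxycarbonyl)methyl member and 4.8 kcal/mol for the pentafluorophenyl member: the (methoxycarbonyl)methyl member has the lower barrier, by 1.7 kcal/mol.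

With the change of level the (methoxycarbonyl)methyl member's barrier moves by -0.8 kcal/mol and the pentafluorophenyl member's by -1.1 kcal/mol; the pentafluorophenyl member's barrier less the (methoxycarbonyl)methyl member's makes a gap of +2.0 kcal/mol before the change and of +1.7 kcal/mol after, a move of 0.3 kcal/mol.

Across 158 counted pairs of 167 reactions in this class, the same change of level moves a barrier by 1.0 kcal/mol in the median and a pair's gap by 0.2 kcal/mol, sizes without sign; eight of ten gaps move by 0.3 kcal/mol or less; the order that is called at M06-2X/def2-TZVP, in 119 pairs, stands at ωB97M-V/def2-TZVP in 119, is turned round in none and is too close to call in none; this pair is one of those counted.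

For a further pair of this class, the gap at ωB97M-V/def2-TZVP is usually found within 0.3 kcal/mol of the gap at M06-2X/def2-TZVP; against a gap's 0.2 kcal/mol, a barrier's own median move is 1.0 kcal/mol: twice as much or more; what is counted is what the change of level does to a pair's gap, not the error of either level.

This pair's own move of the gap, 0.3 kcal/mol, lies within the 0.3 kcal/mol that covers eight cases of ten; and the order stands: the lower barrier is the (methoxycarbonyl)methyl member's at M06-2X/def2-TZVP and at ωB97M-V/def2-TZVP.

How often such an estimate holds was counted on some computed cases of the class; for further cases it may hold less often.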